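`COC(=O)O[C:9](=[CH2:5])[CH2:4][O:1][C:2]#[N:3]>>COC(=O)O[C:9]([CH2:5][N:3]=[C:2]=[O:1])=[CH2:4]`

`c1ccc(C[C:9](=[CH2:5])[CH2:4][O:1][C:2]#[N:3])cc1>>c1ccc(C[C:9]([CH2:5][N:3]=[C:2]=[O:1])=[CH2:4])cc1`

As drawn, from left to right, either reaction is a [3,3]-sigmatropic rearrangement of an allylic cyanate or thiocyanate to an isocyanate or isothiocyanate.

Both reactions share one reacting framework. Each molecule is an allylic cyanate: the terminal methylene carbon C5 is double-bonded to C9, C9 is joined to the methylene carbon C4, and C4 carries the cyanate group, in which O1 is bonded to C2 and C2 is triple-bonded to N3. In both the methoxycarbonyloxy member and the benzyl member, the new bond N3-C5 forms and O1-C4 breaks. In the same step C9-C5 drops to a single bond, C4-C9 rises to a double bond, C2-O1 rises to a double bond, and N3-C2 passes from a triple to a double bond. The one group that is changed sits on C9, the middle carbon of the allyl unit. C9 is an end of neither the forming bond nor the breaking bond; it stands next to C5 and C4, which are. In the methoxycarbonyloxy member, C9 carries an oxygen atom of a methyl carbonate unit; in the benzyl member, it carries the methylene carbon of a benzyl group. Each product is an isocyanate: C5 bears N3, C2 links N3 and O1 through two double bonds, C4 is the terminal methylene carbon, and the varied group remains on C9.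

Both members' barriers are counted from the reactant at its lowest located minimum; the level and the medium stay the same throughout: B3LYP-D3(BJ)/def2-SVP, in the gas phase; gaps of 1.0 kcal/mol or less are left uncalled; both kinds of energy rest on the geometries computed at B3LYP-D3(BJ)/def2-SVP, and the harmonic frequencies are computed there too; for the free energies every molecule counts as an ideal gas at 1 atm and 298.15 K.

In electronic energy one finds a barrier of 18.9 kcal/mol for the methoxycarbonyloxy member and of 16.3 kcal/mol for the benzyl member: the benzyl member has the lower barrier, by 2.6 kcal/mol.

In free energy, the methoxycarbonyloxy member has a barrier of 17.2 kcal/mol and the benzyl member one of 16.7 kcal/mol; at 0.5 kcal/mol apart the two are too close to call.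

The methoxycarbonyloxy member's barrier moves by -1.7 kcal/mol from electronic energy to free energy, the benzyl member's by +0.4 kcal/mol: the gap (the benzyl member's barrier less the methoxycarbonyloxy member's) goes from -2.6 kcal/mol to -0.5 kcal/mol and so moves by 2.1 kcal/mol.

Over 206 counted pairs, made of 148 reactions of this class, the sizes of the moves have these medians: 0.6 kcal/mol for a barrier, 0.4 kcal/mol for a gap; for eight of ten gaps the move is 1.1 kcal/mol or less; the order that is called in electronic energy, in 141 pairs, stands in free energy in 125, is turned round in none and is too close to call in 16; this pair is one of those counted.

When a further pair of the class is taken up, carry the gap over from electronic energy to free energy unchanged and allow 1.1 kcal/mol, which covers eight cases of ten; a barrier by itself moves by 0.6 kcal/mol in the median, more than a gap (0.4 kcal/mol) but less than twice as far; these numbers leave aside how near the harmonic treatment comes to the truth.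

Here the gap moves by 2.1 kcal/mol, which is beyond the allowance of 1.1 kcal/mol; the pair's order, called in electronic energy, comes too close to call in free energy.

How often such an estimate holds was counted on some computed cases of the class; for further cases it may hold less often.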